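`CC(C)c1ccc([CH2:8][c:1]2[n:2][o:5][c:9](=O)[o:3]2)cc1`

Notes to self, on one ring. C8 is a benzylic methylene: it carries a para-isopropylphenyl group on one side and ring carbon C1 on the other. C1 sits between N2 and O3 in a five-membered ring, and N2 is joined to O5. O5 and O3 both sit on C9, which also bears an exocyclic carbonyl oxygen. As drawn: `CC(C)c1ccc([CH2:8][c:1]2[n:2][o:5][c:9](=O)[o:3]2)cc1>>CC(C)c1ccc([CH2:8][N:2]=[C:1]=[O:3])cc1.O=[C:9]=[O:5]`. As drawn, from left to right, this step is a loss of carbon dioxide from a dioxazolone to an isocyanate (the Lossen type).

Reading the two sides against each other, C8-N2 forms, while C8-C1, N2-O5 and C9-O3 break. So one bond forms and three break. C1-O3 rises to a double bond in the isocyanate, and O5-C9 rises to a double bond in the carbon dioxide. The benzylic carbon ends up on N2, and C1 stays bonded to N2 and O3.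

What should all that cost? The forecaster reasoned that a weak nitrogen-oxygen single bond would be traded for the strong cumulated double bonds of the two products. Expelling so small and stable a molecule should make the step strongly downhill. For the climb, the forecaster judged that the barrier would hang on how far N2-O5 must stretch for the benzyl group to bridge C1 and N2. The electron-rich arene should ease the shift by stabilising partial positive charge on C8.

What follows is electronic energy at ωB97M-V/def2-TZVP on geometries from B3LYP-D3(BJ)/def2-SVP in the gas phase wherever nothing else is named, with each barrier counted from the reactant at its lowest located minimum. For the step as a whole, the calculation finds a 41.9 kcal/mol barrier in electronic energy above the reactant at its lowest located minimum at ωB97M-V/def2-TZVP//B3LYP-D3(BJ)/def2-SVP in the gas phase. The blind forecast of 32.0 kcal/mol for the barrier in electronic energy above the reactant at its lowest located minimum at ωB97M-V/def2-TZVP//B3LYP-D3(BJ)/def2-SVP in the gas phase lies 9.9 kcal/mol under the calculated value.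

Where does the count start? The path has a starting point of its own, and the count from there comes to a 41.9 kcal/mol barrier in electronic energy above the minimum at the reactant end of the path at ωB97M-V/def2-TZVP//B3LYP-D3(BJ)/def2-SVP in the gas phase.

Level of theory next, with the geometries staying put. Keeping the structures of the saddle point and of the minima on both sides as B3LYP-D3(BJ)/def2-SVP gave them, the barrier in electronic energy above the reactant at its lowest located minimum in the gas phase is 37.2 kcal/mol at B3LYP-D3(BJ)/def2-SVP, 36.8 kcal/mol at B3LYP-D3(BJ)/6-31G(d), 48.1 kcal/mol at M06-2X/6-31G(d), 45.4 kcal/mol at ωB97X-D/def2-SVP and 41.9 kcal/mol at ωB97M-V/def2-TZVP. Taking the shifts in turn, set against B3LYP-D3(BJ)/def2-SVP, B3LYP-D3(BJ)/6-31G(d)//B3LYP-D3(BJ)/def2-SVP moves the barrier, counted from the reactant at its lowest located minimum, by 0.4 kcal/mol, which counts as about the same, both in electronic energy in the gas phase. Next, set against B3LYP-D3(BJ)/def2-SVP, ωB97X-D/def2-SVP//B3LYP-D3(BJ)/def2-SVP raises the barrier, counted from the reactant at its lowest located minimum, by 8.1 kcal/mol, both in electronic energy in the gas phase. And for the third comparison, set against B3LYP-D3(BJ)/def2-SVP, M06-2X/6-31G(d)//B3LYP-D3(BJ)/def2-SVP raises the barrier, counted from the reactant at its lowest located minimum, by 10.9 kcal/mol, both in electronic energy in the gas phase.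

The media come last, one at a time. Going from the gas phase to a conductor-like polarizable continuum model of toluene at B3LYP-D3(BJ)/def2-SVP, in electronic energy, moves the barrier, counted from the reactant at its lowest located minimum, by 0.6 kcal/mol, which counts as about the same. Changing the model for that solvent, going from the gas phase to the SMD (solvation model based on density) continuum model of toluene at B3LYP-D3(BJ)/def2-SVP, in electronic energy, moves the barrier, counted from the reactant at its lowest located minimum, by 0.7 kcal/mol, which counts as about the same. Then a different solvent: going from the gas phase to the SMD (solvation model based on density) continuum model of acetonitrile at B3LYP-D3(BJ)/def2-SVP, in electronic energy, raises the barrier, counted from the reactant at its lowest located minimum, by 1.1 kcal/mol.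

Now where the step leads. The two ends of the path sit at a reaction energy of -39.7 kcal/mol in electronic energy between the minima at the two ends of the path at ωB97M-V/def2-TZVP//B3LYP-D3(BJ)/def2-SVP in the gas phase. A second figure for those ends is a reaction energy of -45.1 kcal/mol in electronic energy between the minima at the two ends of the path at B3LYP-D3(BJ)/def2-SVP in the gas phase. The step delivers a reaction energy of -35.2 kcal/mol in electronic energy between the separate, relaxed molecules of the two sides at ωB97M-V/def2-TZVP//B3LYP-D3(BJ)/def2-SVP in the gas phase. The blind forecast of -40.0 kcal/mol for the reaction energy in electronic energy between the separate, relaxed molecules of the two sides at ωB97M-V/def2-TZVP//B3LYP-D3(BJ)/def2-SVP in the gas phase lies 4.8 kcal/mol under the calculated value.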